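`[H]/[N:2]=[CH:10]/C[CH2:6]C.C[C-:5]=[NH2+:4]`

Note to self on the bonds. To be made: C5-H6, C10-C6 and N2-H4. To be broken: C6-H6 and H4-N4. The whole thing, with labels, is `[H]/[N:2]=[CH:10]/C[CH2:6]C.C[C-:5]=[NH2+:4]>>[H]/[N:4]=[CH:5]\C.C[CH:6]1C[CH:10]1[NH2:2]`.

Reading the structures. The imine `[H]/[N:2]=[CH:10]/C[CH2:6]C` has N2 doubly bonded to C10, then a methylene group, then C6, which carries H6 and a methyl group. The partner `C[C-:5]=[NH2+:4]` is drawn with a negative formal charge on C5 and a positive one on N4, and N4 holds H4. In the products, the former H6 sits on C5 and the former H4 sits on N2, giving `[H]/[N:4]=[CH:5]\C` from the small partner. C10 and C6 are already linked through the methylene carbon, so joining them closes a three-membered ring, and the result is the aminocyclopropane `C[CH:6]1C[CH:10]1[NH2:2]`. C10-N2 drops to a single bond.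

So two hydrogens swap owners in opposite directions between the two molecules, and a carbon-carbon bond closes inside one of them. Questions for the walk along the path: do the hydrogen transfers and the ring closure happen in one go or one after the other? Where on the path does the transition state lie? How high is it?

Conventions, said once: the bond orders are of Wiberg's kind, in the IAO basis. For energies, unless something else is named, an energy here is an electronic energy at B3LYP-D3(BJ)/def2-SVP in the gas phase, and a barrier is counted from the complex of the two partners.

Start near the reactant end and look at where H4 stands between N4 and N2, where H6 stands between C6 and C5, and what the C10 to C6 distance is: at 25% of the stretch of the path in which the bonds change the electronic energy at B3LYP-D3(BJ)/def2-SVP in the gas phase is 22.0 kcal/mol above the complex of the two partners, with C5-H6 at 1.77 Å (bond order 0.16), C10-C6 at 2.39 Å (0.05), N2-H4 at 1.47 Å (0.27), C6-H6 at 1.13 Å (0.77), H4-N4 at 1.16 Å (0.64).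

Next thing to locate is the top of the profile. In the calculation the transition state comes at 35% of the stretch of the path in which the bonds change. Its height comes out as a barrier in electronic energy above the complex of the two partners at B3LYP-D3(BJ)/def2-SVP in the gas phase that comes to 38.0 kcal/mol. A single point on the same geometry yields a barrier in electronic energy above the complex of the two partners at ωB97M-V/def2-TZVP//B3LYP-D3(BJ)/def2-SVP in the gas phase that comes to 48.0 kcal/mol.

What do the two hydrogens look like at that top? For H6, at the transition state, C6-H6 and C5-H6 are about equally far along. For H4, at the transition state, H4-N4 and N2-H4 are about equally far along.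

Now the sequence question, asked for the ring bond against the transfer of H6. Along the path C10-C6 lags behind C5-H6. Against the transfer of H4, along the path C10-C6 lags behind N2-H4. On the overall form of the profile, the path runs in two stages through a single transition state, with no minimum between them.

That leaves the product end. Things to check there: the two hydrogens on their new atoms, the old partners C6 and N4, and above all the C10 to C6 distance in the closing ring. The computed path shows that at 99% of the stretch of the path in which the bonds change the electronic energy at B3LYP-D3(BJ)/def2-SVP in the gas phase is 6.8 kcal/mol above the complex of the two partners, with C5-H6 at 1.10 Å (bond order 0.90), C10-C6 at 1.74 Å (0.81), N2-H4 at 1.03 Å (0.84), C6-H6 at 2.28 Å (0.01), H4-N4 at 1.94 Å (0.08).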